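`[CH2:6]=[CH:8][CH:9]=[CH2:5].CC(C)[CH:3]=[O:4]>>CC(C)[C@H:3]1[CH2:6][CH:8]=[CH:9][CH2:5][O:4]1`

`Cl/[CH:5]=[CH:9]/[CH:8]=[CH2:6].CC(C)[CH:3]=[O:4]>>CC(C)[C@H:3]1[CH2:6][CH:8]=[CH:9][C@H:5](Cl)[O:4]1`

The two reactions shown share their class: either one, taken from left to right as drawn, is a hetero-Diels-Alder reaction of a diene with a heterodienophile.

One atom tells the two structures apart: C5 bears a hydrogen in the hydrogen member and a chlorine in the chloro member. On the left-hand side of each reaction stand two molecules: the four-carbon diene, with its chain running C6, C8, C9, C5, and the aldehyde, whose carbon C3 carries an isopropyl group and is double-bonded to O4. On the right-hand side stands one molecule, a six-membered ring of C3, C6, C8, C9, C5 and O4, with the isopropyl group on C3. The ring has two bonds that the left-hand side lacks: C6-C3 forms and C5-O4 forms. C3-O4 drops to a single bond, C6-C8 drops to a single bond, C9-C5 drops to a single bond, and C8-C9 rises to a double bond. The chlorine stands directly on an atom whose bonds change, on both sides of the reaction: on the end carbon of the diene on the left, and on the ring carbon bonded to O4 and C9 on the right.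

The four reaction energies are electronic energies, computed at B3LYP-D3(BJ)/def2-SVP; lower means more negative or less positive, and a lower member is named only where the two differ by more than 1.0 kcal/mol; structures are not part of the comparison: reactants and products are the gas-phase ones in both media; right-hand side less left-hand side, taken between the separate, relaxed molecules of the two sides: that is either member's reaction energy.

In the gas phase the hydrogen member shows a reaction energy of -25.9 kcal/mol, the chloro member one of -32.0 kcal/mol; the two differ by 6.1 kcal/mol, with the chloro member the lower.

In a conductor-like polarizable continuum model of acetonitrile, -23.0 kcal/mol is computed as the reaction energy of the hydrogen member, -30.1 kcal/mol as that of the chloro member; the chloro member's reaction energy is the lower of the two, by 7.1 kcal/mol.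

The chloro member's reaction energy less the hydrogen member's equals the energy of an exchange on paper, in which the chloro member's reaction runs forwards and the hydrogen member's backwards.

The step from the gas phase to the conductor-like model of acetonitrile changes the reaction energy of the hydrogen member by +2.9 kcal/mol and that of the chloro member by +1.9 kcal/mol; the difference reads -6.1 kcal/mol in the gas phase and -7.1 kcal/mol in the conductor-like model of acetonitrile and so changes by 1.0 kcal/mol.

From 470 reactions of this class 479 pairs were formed and counted: the median sizes are 2.1 kcal/mol for the shift of a reaction energy and 0.6 kcal/mol for the change of a difference; in eight pairs out of ten the change stays at 1.3 kcal/mol or less; for the 337 pairs that can be ranked in the gas phase, the ranking in the conductor-like model of acetonitrile is the same in 318, reversed in 1 and too close to call in 18; this pair is part of that count.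

For one more pair from the class, estimate the difference in the conductor-like model of acetonitrile by the one in the gas phase; eight times out of ten the two lie within 1.3 kcal/mol; in 318 of the 337 ranked pairs the lower member stays the same; for a single reaction energy the median shift is 2.1 kcal/mol, two times the difference's 0.6 kcal/mol or more; what is measured is the change of medium, not the error of the continuum model.

The rule, applied to this pair, misses by 1.0 kcal/mol, within the 1.3 kcal/mol allowed; and the chloro member keeps the lower reaction energy from the gas phase to the conductor-like model of acetonitrile.

How often such an estimate holds was counted on some computed cases of the class; for further cases it may hold less often.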